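`[CH:7]#[N+:6][NH-:5].C/[CH:2]=[CH:4]\C#N>>C[C@H:2]1[CH:7]=[N:6][NH:5][C@H:4]1C#N`

`[CH:7]#[N+:6][NH-:5].CO/[CH:4]=[CH:2]\C>>CO[C@H:4]1[NH:5][N:6]=[CH:7][C@H:2]1C`

The two reactions drawn here belong to one class: read from left to right, each is a 1,3-dipolar cycloaddition of a nitrile imine to an alkene.

One group is swapped between the two drawings: the cyano member has a cyano group on C4 of the alkene, and the methoxy member has a methoxy group, joined through its oxygen, on that same carbon. Everything else is shared. The nitrile imine is a chain of C7, N6 and N5 with a hydrogen on each end, a positive charge on N6 and a negative charge on N5. The alkene has its double bond between C2 and C4, with a methyl group on C2. In both reactions two bonds form, C7-C2 and N5-C4. C7-N6 drops to a double bond, C2-C4 drops to a single bond, and no bond breaks outright. The changed group sits on C4, an atom that gains a bond. Each product is a ring of five atoms, running C2, C7, N6, N5, C4.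

All barriers here are electronic energies in the gas phase; which barrier is the lower is said only for gaps over 1.0 kcal/mol; both members' barriers are counted from the separated molecules; the energies at both levels rest on the geometries optimised at B3LYP-D3(BJ)/def2-SVP.

At M06-2X/def2-TZVP one finds a barrier of 7.0 kcal/mol for the cyano member and of 8.3 kcal/mol for the methoxy member; between the two lies a gap of 1.3 kcal/mol, the cyano member being the lower.

The barriers at ωB97M-V/def2-TZVP are 6.3 kcal/mol for the cyano member and 7.4 kcal/mol for the methoxy member, a gap of 1.1 kcal/mol with the cyano member as the lower.

The cyano member's barrier moves by -0.7 kcal/mol from M06-2X/def2-TZVP to ωB97M-V/def2-TZVP, the methoxy member's by -0.9 kcal/mol; taken as the methoxy member's barrier less the cyano member's, the gap is +1.3 kcal/mol at M06-2X/def2-TZVP and +1.1 kcal/mol at ωB97M-V/def2-TZVP, a move of 0.2 kcal/mol.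

Taking the counted pairs of the class together, 115 pairs of 134 reactions, the median size of a barrier's move is 1.4 kcal/mol, that of a gap's move 0.2 kcal/mol; 0.4 kcal/mol or less is the move of eight gaps in ten; the order that is called at M06-2X/def2-TZVP, in 83 pairs, stands at ωB97M-V/def2-TZVP in 81, is turned round in none and is too close to call in 2; this pair is one of those counted.

For a further pair of this class, what the gap is at M06-2X/def2-TZVP serves as the estimate at ωB97M-V/def2-TZVP, and eight of ten stay within 0.4 kcal/mol of that; a single barrier is another matter: its median move, 1.4 kcal/mol, is at least twice the gap's, 0.2 kcal/mol; what is counted is what the change of level does to a pair's gap, not the error of either level.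

For this pair the gap's move is 0.2 kcal/mol: within the 0.4 kcal/mol that covers eight cases of ten; the order of the two holds, with the cyano member the lower at M06-2X/def2-TZVP as at ωB97M-V/def2-TZVP.

How often such an estimate holds was counted on some computed cases of the class; for further cases it may hold less often.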